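`C[C:7]#[N+:9][S-:1].COC[CH:3]=[C:8](C)C`

In the alkene, C8 carries two methyl groups, and C3 carries a hydrogen and a methoxymethyl group. In the other molecule, C7 carries a methyl group and is triply bonded to N9, which bears S1. N9 has a formal positive charge and S1 a formal negative one. The step as drawn is `C[C:7]#[N+:9][S-:1].COC[CH:3]=[C:8](C)C>>COC[C@@H:3]1[C:7](C)=[N:9][S:1][C:8]1(C)C`.

As drawn, from left to right, this step is a 1,3-dipolar cycloaddition of a nitrile sulfide to an alkene.

The new bonds are C7-C3 and S1-C8, and C3-C8 drops to a single bond and C7-N9 to a double bond. The product is a five-membered ring.

What could one foresee from these structures? The forecaster reasoned that a nitrile sulfide should be a high-energy dipole with a small frontier-orbital gap, and that its additions to ordinary alkenes should be fast. It expected the two methyl groups on C8 to slow the approach of S1 somewhat. The forecaster reasoned that two new bonds would replace two pi bonds and that one of those pi bonds would sit in an unstable charge-separated dipole. It expected weak carbon-sulfur bonds to trim the energy released and the unstable dipole to restore it.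

How high is the barrier? Barriers are counted from the separated molecules; unless something else is named they are given in electronic energy, in the gas phase, at ωB97M-V/def2-TZVP//B3LYP-D3(BJ)/def2-SVP. The calculation finds a barrier of 10.5 kcal/mol in electronic energy above the separated molecules at ωB97M-V/def2-TZVP//B3LYP-D3(BJ)/def2-SVP in the gas phase. The blind forecast of 14.0 kcal/mol for the barrier in electronic energy above the separated molecules at ωB97M-V/def2-TZVP//B3LYP-D3(BJ)/def2-SVP in the gas phase was 3.5 kcal/mol too high.

Does the count have another starting point? The two partners also form a complex, and from it the calculation has a barrier of 19.6 kcal/mol in electronic energy above the complex of the two partners at ωB97M-V/def2-TZVP//B3LYP-D3(BJ)/def2-SVP in the gas phase. The distance between the two starting points comes next. Counted from the complex of the two partners the barrier in electronic energy at B3LYP-D3(BJ)/def2-SVP in the gas phase is 11.8 kcal/mol higher than counted from the separated molecules. Keep basis-set superposition in mind: with a double-zeta basis, partners that sit close use each other's basis functions, so the complex and the saddle point both come out a few kcal/mol too low relative to the separated molecules.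

What do other levels make of the same structures? Side by side, the barrier in electronic energy above the separated molecules in the gas phase, always with the saddle point and the minima on both sides as optimised at B3LYP-D3(BJ)/def2-SVP, comes to 4.7 kcal/mol at B3LYP-D3(BJ)/def2-SVP, 10.0 kcal/mol at M06-2X/6-311+G(d,p), 9.7 kcal/mol at M06-2X/6-31G(d), 12.1 kcal/mol at M06-2X/def2-TZVP and 10.5 kcal/mol at ωB97M-V/def2-TZVP.

How far does each of these stand from the energy of the optimisation itself? Going from B3LYP-D3(BJ)/def2-SVP to M06-2X/6-31G(d)//B3LYP-D3(BJ)/def2-SVP, in electronic energy in the gas phase, raises the barrier, counted from the separated molecules, by 5.0 kcal/mol. Going from B3LYP-D3(BJ)/def2-SVP to M06-2X/6-311+G(d,p)//B3LYP-D3(BJ)/def2-SVP, in electronic energy in the gas phase, raises the barrier, counted from the separated molecules, by 5.3 kcal/mol. Going from B3LYP-D3(BJ)/def2-SVP to M06-2X/def2-TZVP//B3LYP-D3(BJ)/def2-SVP, in electronic energy in the gas phase, raises the barrier, counted from the separated molecules, by 7.4 kcal/mol.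

Where does the step lead? The path ends on a reaction energy in electronic energy between the minima at the two ends of the path at ωB97M-V/def2-TZVP//B3LYP-D3(BJ)/def2-SVP in the gas phase that comes to -41.0 kcal/mol. Beside it stands a reaction energy in electronic energy between the minima at the two ends of the path at B3LYP-D3(BJ)/def2-SVP in the gas phase that comes to -31.6 kcal/mol. The calculation also reports a reaction energy in electronic energy between the separate, relaxed molecules of the two sides at ωB97M-V/def2-TZVP//B3LYP-D3(BJ)/def2-SVP in the gas phase that comes to -50.5 kcal/mol. The blind forecast of -42.0 kcal/mol for the reaction energy in electronic energy between the separate, relaxed molecules of the two sides at ωB97M-V/def2-TZVP//B3LYP-D3(BJ)/def2-SVP in the gas phase was 8.5 kcal/mol too high.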